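Start with what sits on the reacting atoms in `c1ccc([N+:2](=[CH2:1])[O-:9])cc1.FC[C:4]#[CH:7]>>FC[C:4]1=[CH:7][O:9][N:2](c2ccccc2)[CH2:1]1`. On N2 you find a phenyl ring, and C1 is a methylene end with two hydrogens. On the alkyne, C7 bears one hydrogen and C4 bears a fluoromethyl group.

The step drawn here, read from left to right, is a 1,3-dipolar cycloaddition of a nitrone to an alkyne.

What are the two molecules on the left? You have the nitrone `[CH2:1]=[N+:2]([O-:9])c1ccccc1`, in which N2 is doubly bonded to C1 and singly bonded to O9, with a formal positive charge on N2 and a formal negative charge on O9. Beside it stands the alkyne `[CH:7]#[C:4]CF`, with a triple bond between C4 and C7. And on the right? There is one molecule, `FC[C:4]1=[CH:7][O:9][N:2](c2ccccc2)[CH2:1]1`, built on a ring of five atoms: C1, N2, O9, C7 and C4. It carries no formal charges. Which bonds are new? There are two: C1-C4 forms and O9-C7 forms, each joining one starting molecule to the other. Does any bond break? None does as drawn: C1-N2 drops to a single bond, and C4-C7, triple on the left, stands as a double bond in the ring.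

Both levels are run on one set of geometries, from B3LYP-D3(BJ)/def2-SVP; electronic energies in the gas phase are used throughout; reaction energies are differences between the separate, relaxed molecules of the two sides. For this step the calculation gives a reaction energy of -57.2 kcal/mol at B3LYP-D3(BJ)/def2-SVP and of -48.9 kcal/mol at B3LYP-D3(BJ)/def2-TZVP: a shift of +8.3 kcal/mol. For this class (416 counted steps), the median shift is +7.6 kcal/mol, with eight of ten between +6.4 kcal/mol and +8.9 kcal/mol; among those counted, this step lies inside that span. For a further step in this class, the estimate of the reaction energy at B3LYP-D3(BJ)/def2-TZVP is the value at B3LYP-D3(BJ)/def2-SVP plus 7.6 kcal/mol; 1.3 kcal/mol is the margin (how far that span reaches from its median); it is the shift's spread that the margin measures: how near either level comes to the true value is another matter. On this step: -57.2 kcal/mol plus 7.6 kcal/mol gives -49.6 kcal/mol; the calculation at B3LYP-D3(BJ)/def2-TZVP has -48.9 kcal/mol, 0.7 kcal/mol away, inside the margin.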